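Question: how far can the median barrier of a reaction class stand in for the barrier of one of its members, judged on the rearrangement `[H]/N=C(\C)[N+:4](C)([O-:1])[CH:3]=C>>[H]/N=C(\C)[N:4](C)[O:1][CH:3]=C`?

The answer starts from the drawings. In the reactant `[H]/N=C(\C)[N+:4](C)([O-:1])[CH:3]=C` the nitrogen N4 carries a formal positive charge and four substituents: the carbon of the imine unit, a methyl group, the negatively charged oxygen O1 and the vinyl carbon C3. In the product `[H]/N=C(\C)[N:4](C)[O:1][CH:3]=C` the formal charges are gone, N4 has three substituents, and O1 stands between N4 and C3. Two bonds therefore change. C3-O1 forms. N4-C3 breaks. The bond between N4 and O1 is drawn single on both sides, so the vinyl group moves from the nitrogen to the neighbouring oxygen, and the reacting atoms O1, C3 and N4 form a ring of three atoms at the transition state.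

To what group of reactions does this step belong, and over what are the group's numbers counted? The members of the class share this much: C3-O1 forms, and N4-C3 breaks, from one reactant molecule, in the RGD1 data set, computed anew at B3LYP-D3(BJ)/def2-SVP. Nothing else is shared by rule. The numbers of the class are counted over the 47 reactions of this class from the RGD1 data set that we have computed anew, each with a path of our own that joins its two ends.

The geometry comes next. How long is the forming bond at the saddle points of the class? The collected transition states show a median C3-O1 length of 1.71 Å at the transition states of the class, with a 90th-percentile C3-O1 length of 2.05 Å. What does this say for the present case? For the forming bond, the class card's estimate of 1.71 Å for C3-O1 at the transition state, made without this reaction, came out 0.05 Å too long. For the breaking bond, the class card's estimate of 1.59 Å for N4-C3 at the transition state, made without this reaction, came out exactly right. The optimised saddle point of this reaction itself has 1.66 Å for C3-O1 and 1.59 Å for N4-C3 at the transition state. How far has either bond changed at that point? For this question by bond order is meant the Wiberg bond order in the IAO basis, at B3LYP-D3(BJ)/def2-SVP. On that measure, at the transition state, N4-C3 is less advanced than C3-O1, and along the path the saddle point is early.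

Now the energies. Throughout what follows, energies are given in electronic energy at ωB97M-V/def2-TZVP//B3LYP-D3(BJ)/def2-SVP in the gas phase, unless something else is named, and a barrier is counted from the minimum at the reactant end of the path. The anchor is a median barrier of the class of 27.2 kcal/mol in electronic energy above the minimum at the reactant end of the path. Toward the upper end of the distribution stands a 90th-percentile barrier of the class of 35.3 kcal/mol. The reactions counted also have a median reaction energy of the class of -24.0 kcal/mol in electronic energy. What does the card say for this reaction in particular? As it turned out, the class card's estimate of 26.9 kcal/mol for the barrier in electronic energy above the minimum at the reactant end of the path at ωB97M-V/def2-TZVP//B3LYP-D3(BJ)/def2-SVP in the gas phase, made without this reaction, came out 4.8 kcal/mol too low. How reliable is an estimate of this sort across the reactions counted? The test of the card against its own entries yields a mean absolute error of 8.0 kcal/mol for the card's own estimate of the barrier in electronic energy (the median of the other members), each member left out in turn, and for 15% of the members the left-out estimate lies within two kcal/mol of the calculated barrier. The numbers that belong to this reaction alone close the answer. For the migration of the vinyl group from N4 to O1 the calculation finds a barrier of 31.7 kcal/mol in electronic energy above the minimum at the reactant end of the path at ωB97M-V/def2-TZVP//B3LYP-D3(BJ)/def2-SVP in the gas phase. The path then ends at the product with a reaction energy of -26.3 kcal/mol in electronic energy between the minima at the two ends of the path at ωB97M-V/def2-TZVP//B3LYP-D3(BJ)/def2-SVP in the gas phase.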